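You start from the groups that sit on the reacting atoms of `COC(OC)[CH2:5][C:2](=O)[CH:7]=[N+:6]=[N-:1]>>COC(OC)[CH2:5][CH:7]=[C:2]=O.[N:6]#[N:1]`. As drawn, from left to right, this step is a Wolff rearrangement. What is the reactant? It is a diazo ketone: C2 carries the carbonyl oxygen and stands between two carbons. On one side lies C7, a carbon with one hydrogen that bears the diazo group, where N6 is attached to C7 and N1 is the terminal nitrogen, with the formal positive charge on N6 and the formal negative charge on N1. On the other side lies C5, a methylene carbon whose next neighbour is the carbon of a dimethoxymethyl group. Which bonds change? C7-N6 breaks, and N6 leaves with N1 as a molecule of dinitrogen, its N6-N1 bond now triple. C5-C2 breaks and C5-C7 forms. What do you get? The organic product is a ketene, `COC([CH2:5][CH:7]=[C:2]=O)OC`: C2-C7 rises to a double bond, C2 now bears C7 and the oxygen, and C7 bears C5, one hydrogen and C2. Counted from the reactant at its lowest located minimum: electronic energies, gas phase, geometries from B3LYP-D3(BJ)/def2-SVP throughout. This step's barrier is 43.4 kcal/mol at B3LYP-D3(BJ)/def2-SVP and 37.0 kcal/mol at B3LYP-D3(BJ)/def2-TZVP: it moves by -6.4 kcal/mol. In its class 110 steps are computed alike, median move -5.7 kcal/mol; eight of ten are found in the span from -6.2 kcal/mol to -4.9 kcal/mol: this step lies under the lower end of that span. The barrier at B3LYP-D3(BJ)/def2-TZVP of a next step computed alike is estimated by its barrier at B3LYP-D3(BJ)/def2-SVP with the class's median added, give or take 0.8 kcal/mol: the sum lay that near in eight of ten or more of the steps counted. With nothing added this step's barriers at B3LYP-D3(BJ)/def2-SVP and at B3LYP-D3(BJ)/def2-TZVP lie 6.4 kcal/mol apart; the sum comes to 37.7 kcal/mol with the median, 0.7 kcal/mol away: within the allowance; the allowance is the longer of the span's two sides from the median, so a step beyond the end nearer the median can still lie within the allowance. This step is one of the 110 steps counted.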